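`C[C:7](O)([N:5]=[O:6])[C:3](=O)O`

Three atoms make up the ring in which everything happens: C7, C3 and N5. In the reactant `C[C:7](O)([N:5]=[O:6])[C:3](=O)O` two sides of this triangle are bonds. C7 carries a methyl group, a hydroxyl group, the nitroso nitrogen N5 and the carboxyl carbon C3. The third side, between C3 and N5, is open.

The product is `C/[C:7](O)=[N+:5](\[O-:6])[C:3](=O)O`. Here the carboxyl group stands on nitrogen. The drawn structures therefore ask for two events: C3-N5 forms and C7-C3 breaks. Around them the drawing changes as well. C7-N5 rises to a double bond, N5-O6 drops to a single bond, N5 takes a formal positive charge and O6 a formal negative one. The carboxyl group migrates from carbon to the neighbouring nitrogen, and the whole reaction is `C[C:7](O)([N:5]=[O:6])[C:3](=O)O>>C/[C:7](O)=[N+:5](\[O-:6])[C:3](=O)O`.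

What remains open? Where do C3 and its two partners stand along the way, where on the path is the transition state, how high is it, and does the path pass through any resting place?

A word on the measures comes before anything else: bond orders are Wiberg bond orders in the IAO basis and charges are IAO charges. For the energies, what follows is electronic energy at B3LYP-D3(BJ)/def2-SVP in the gas phase wherever nothing else is named, with each barrier counted from the minimum at the reactant end of the path.

Is there a resting place on the way? According to the calculation, the path has a single stage.

How does the triangle look on the climb? The thing to watch is C3 and its distance to each of its two partners. The calculation finds that at 25% of the stretch of the path in which the bonds change the electronic energy at B3LYP-D3(BJ)/def2-SVP in the gas phase is 27.1 kcal/mol above the minimum at the reactant end of the path, with C3-N5 at 2.00 Å (bond order 0.18), C7-C3 at 1.82 Å (0.60).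

At which points do the two bonds of C3 pass the middle of their change? For the bond that is given up, C7-C3 reaches half of its change at 36% of the stretch of the path in which the bonds change. For the new one, C3-N5 reaches half of its change at 47% of that stretch.

Where is the top? In the calculation the transition state lies at 44% of that stretch, and judged by how far the bond changes have come, the transition state is central.

How high is the top? The path's own level gives a 33.6 kcal/mol barrier in electronic energy above the minimum at the reactant end of the path at B3LYP-D3(BJ)/def2-SVP in the gas phase. A second energy on the same geometries gives a 38.6 kcal/mol barrier in electronic energy above the minimum at the reactant end of the path at ωB97M-V/def2-TZVP//B3LYP-D3(BJ)/def2-SVP in the gas phase.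

What is left of the triangle at the product end? The side to look at is the old link of C3 to C7, next to the new link to nitrogen. The calculation shows that at 98% of the stretch of the path in which the bonds change the electronic energy at B3LYP-D3(BJ)/def2-SVP in the gas phase is 12.7 kcal/mol above the minimum at the reactant end of the path, with C3-N5 at 1.44 Å (bond order 0.93), C7-C3 at 2.21 Å (0.06).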